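The forecaster thought first of the small reactive dipole on the left of the arrow, and it pictured that dipole closing onto the triple bond of the aryl alkyne. The step is drawn as `[CH:9]#[N+:8][NH-:2].Fc1ccccc1[C:7]#[CH:6]>>Fc1ccccc1-[c:7]1[nH:2][n:8][cH:9][cH:6]1`. As drawn, from left to right, this step is a 1,3-dipolar cycloaddition of a nitrile imine to an alkyne. Partner A is `[CH:9]#[N+:8][NH-:2]`, which bears N2, N8 and C9, and partner B is `[CH:6]#[C:7]c1ccccc1F`, which bears C6 and C7.

Partner A is drawn with a triple bond between C9 and N8, a positive charge on N8 and a negative charge on N2, and N2 carries one hydrogen. Partner B ends in a triple bond between C7 and C6. C6 carries a hydrogen, and C7 is attached to a benzene ring with a fluorine on the neighbouring ring carbon. Two bonds form, C9-C6 and N2-C7, and a five-membered ring closes. Around that ring the atoms run C7, N2, N8, C9, C6, and N2 keeps its hydrogen.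

The forecaster reasoned that C9 would act as the nucleophilic end of the dipole. It expected C6 to be the electrophilic end of the alkyne and the easier carbon to reach. The forecaster thought that C9-C6 should therefore be the tighter contact at the transition state. It expected N2 to act as the electrophilic end in the orbital sense, and it reasoned that C7 would be better able to carry negative character through conjugation with the ring. The forecaster judged that N2-C7 should stay the looser contact for electronic reasons and because the ring on C7 should hinder the approach of N2. The forecaster assumed a strongly exothermic step, and it expected an early transition state with both new bonds still long against their final lengths. It reasoned that the reactive dipole should ease the climb, and that the gain from forming the ring should lower the transition state further.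

Now to the path itself. The path has a single stage. The saddle point has C9-C6 at 2.31 Å at the transition state. The forecast of 2.20 Å for C9-C6 turned out 0.11 Å too short, which counts as a hit. For the other new bond, the optimised structure has N2-C7 at 2.49 Å. The forecast of 2.50 Å for N2-C7 turned out 0.01 Å too long, which counts as a hit. The finished ring carries C9-C6 at 1.41 Å at the product end of the path and N2-C7 at 1.37 Å.

Lengths are one measure, and electrons shared are another. By bond order is meant the Wiberg bond order in the IAO basis, by charge the IAO charge, at B3LYP-D3(BJ)/def2-SVP. How far have the bonds come? The new bonds show a bond order of 0.24 for C9-C6 at the transition state and a bond order of 0.17 for N2-C7. The bonds already present carry a bond order of 1.50 for N8-N2, a bond order of 2.14 for C9-N8 and a bond order of 2.59 for C6-C7. C9-C6 stands at 18% of its change in bond order, and N2-C7 stands at 13% of its change in bond order. On average the two forming bonds stand at 15% of their change in bond order. The blind forecast that the transition state would be early holds: the transition state is early.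

The frontier orbitals come next, with the HOMO of partner A at -6.5 eV at B3LYP-D3(BJ)/def2-SVP and the LUMO of partner A at -0.7 eV at B3LYP-D3(BJ)/def2-SVP. For the other molecule the calculation has the HOMO of partner B at -6.7 eV at B3LYP-D3(BJ)/def2-SVP and the LUMO of partner B at -1.3 eV at B3LYP-D3(BJ)/def2-SVP. The gap from the HOMO of partner B to the LUMO of partner A at B3LYP-D3(BJ)/def2-SVP, 6.0 eV, is larger than the gap from the HOMO of partner A to the LUMO of partner B at B3LYP-D3(BJ)/def2-SVP, 5.3 eV. Then the charge on each partner at the saddle point. Partner A has given up 0.06 e of charge at the transition state, and partner B has taken up 0.06 e of charge at the transition state.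

What does it cost to bring the two molecules to that shape? Unless something else is named, barriers are counted from the separated molecules and given in electronic energy, in the gas phase, at ωB97M-V/def2-TZVP//B3LYP-D3(BJ)/def2-SVP. Partner A needs 9.3 kcal/mol of electronic energy to distort partner A into its transition-state shape at B3LYP-D3(BJ)/def2-SVP in the gas phase. Partner B needs 6.1 kcal/mol of electronic energy to distort partner B into its transition-state shape at B3LYP-D3(BJ)/def2-SVP in the gas phase. Set against these stands an electronic interaction energy of -10.2 kcal/mol between the two distorted partners at the transition state at B3LYP-D3(BJ)/def2-SVP in the gas phase. For the whole step, from the two molecules to the ring, the calculation finds a reaction energy of -113.0 kcal/mol in electronic energy between the separate, relaxed molecules of the two sides at ωB97M-V/def2-TZVP//B3LYP-D3(BJ)/def2-SVP in the gas phase. The height of the pass comes last. On the geometries optimised at B3LYP-D3(BJ)/def2-SVP, the saddle point's and those of the minima on both sides, the barrier in electronic energy above the separated molecules in the gas phase comes to 5.3 kcal/mol at B3LYP-D3(BJ)/def2-SVP, 9.4 kcal/mol at B3LYP/6-31G(d), 6.6 kcal/mol at PBE0-D3(BJ)/def2-TZVP, 8.8 kcal/mol at ωB97X-D/6-311+G(d,p) and 8.5 kcal/mol at ωB97M-V/def2-TZVP. The blind forecast of 14.0 kcal/mol for the barrier in electronic energy above the separated molecules at ωB97M-V/def2-TZVP//B3LYP-D3(BJ)/def2-SVP in the gas phase turned out 5.5 kcal/mol too high.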